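`c1coc([C@@H:1]([CH:5]=[CH2:9])[O:3][C:2]#[N:4])n1`

Two bonds carry this step: N4-C9 forms and O3-C1 breaks. The starting material is the allylic cyanate `c1coc([C@@H:1]([CH:5]=[CH2:9])[O:3][C:2]#[N:4])n1`, in which C1 holds the oxazole ring, the vinyl group made of C5 and C9, and the oxygen O3 of the cyanate. The product is the isocyanate `c1coc(/[CH:1]=[CH:5]/[CH2:9][N:4]=[C:2]=[O:3])n1`. Here the nitrogen N4 sits on the methylene carbon C9, and C1 is joined to O3 no longer.

The other bonds are read off the drawings. C1-C5 rises to a double bond, and C5-C9 drops to a single bond. In the cyanate group C2-O3 rises to a double bond, and N4-C2 drops to a double bond. Count round the reacting atoms C1, O3, C2, N4, C9 and C5: at the saddle point they form a ring of six atoms. The saddle point and the minima on either side of it were optimised at B3LYP-D3(BJ)/def2-SVP, and every other level named below is a single point on those structures.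

A chemist who plans around this shift asks plain questions. How high is the barrier at the level of the geometries? What do the other levels give for that very saddle point? By how much does each differ from the starting value?

One convention comes ahead of the energies: barriers are counted from the reactant at its lowest located minimum; unless something else is named they are given in electronic energy, in the gas phase, at B3LYP-D3(BJ)/def2-SVP. For the climb from the cyanate the calculation gives a barrier in electronic energy above the reactant at its lowest located minimum at B3LYP-D3(BJ)/def2-SVP in the gas phase that comes to 8.0 kcal/mol. With the dispersion term left off, the result is a barrier in electronic energy above the reactant at its lowest located minimum at B3LYP/def2-SVP//B3LYP-D3(BJ)/def2-SVP in the gas phase that comes to 9.4 kcal/mol. The change of basis set alone yields a barrier in electronic energy above the reactant at its lowest located minimum at B3LYP-D3(BJ)/def2-TZVP//B3LYP-D3(BJ)/def2-SVP in the gas phase that comes to 6.2 kcal/mol. Next in the row stands a barrier in electronic energy above the reactant at its lowest located minimum at M06-2X/6-31G(d)//B3LYP-D3(BJ)/def2-SVP in the gas phase that comes to 16.8 kcal/mol. Then comes a barrier in electronic energy above the reactant at its lowest located minimum at PBE0-D3(BJ)/def2-SVP//B3LYP-D3(BJ)/def2-SVP in the gas phase that comes to 11.3 kcal/mol. The row of barriers ends with a barrier in electronic energy above the reactant at its lowest located minimum at ωB97X-D/def2-TZVP//B3LYP-D3(BJ)/def2-SVP in the gas phase that comes to 13.5 kcal/mol.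

What of the energy set free on the way to the isocyanate? At the level of the geometries the computed value is a reaction energy of -38.6 kcal/mol in electronic energy between the separate, relaxed molecules of the two sides at B3LYP-D3(BJ)/def2-SVP in the gas phase. Two further values stand beside it, a reaction energy of -31.8 kcal/mol in electronic energy between the separate, relaxed molecules of the two sides at M06-2X/6-31G(d)//B3LYP-D3(BJ)/def2-SVP in the gas phase and a reaction energy of -36.4 kcal/mol in electronic energy between the separate, relaxed molecules of the two sides at ωB97X-D/def2-TZVP//B3LYP-D3(BJ)/def2-SVP in the gas phase.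

Now the shifts in the barrier, level by level in the order used above. Going from B3LYP-D3(BJ)/def2-SVP to B3LYP/def2-SVP//B3LYP-D3(BJ)/def2-SVP, in electronic energy in the gas phase, raises the barrier, counted from the reactant at its lowest located minimum, by 1.4 kcal/mol. Going from B3LYP-D3(BJ)/def2-SVP to B3LYP-D3(BJ)/def2-TZVP//B3LYP-D3(BJ)/def2-SVP, in electronic energy in the gas phase, lowers the barrier, counted from the reactant at its lowest located minimum, by 1.8 kcal/mol. Going from B3LYP-D3(BJ)/def2-SVP to M06-2X/6-31G(d)//B3LYP-D3(BJ)/def2-SVP, in electronic energy in the gas phase, raises the barrier, counted from the reactant at its lowest located minimum, by 8.8 kcal/mol. Going from B3LYP-D3(BJ)/def2-SVP to PBE0-D3(BJ)/def2-SVP//B3LYP-D3(BJ)/def2-SVP, in electronic energy in the gas phase, raises the barrier, counted from the reactant at its lowest located minimum, by 3.3 kcal/mol. Going from B3LYP-D3(BJ)/def2-SVP to ωB97X-D/def2-TZVP//B3LYP-D3(BJ)/def2-SVP, in electronic energy in the gas phase, raises the barrier, counted from the reactant at its lowest located minimum, by 5.5 kcal/mol.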